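The question: how high is the barrier of the step `C1CC(CC1)NC([C@@H](N(C([C:6]#[CH:7])=O)c1ccc2c(OCCO2)c1)c1ccccc1)=O.[N-:1]=[N+:4]=[N:2]C1CCCCC1>>C1CCC([n:2]2[c:6]([cH:7][n:1][n:4]2)C(N([C@@H](c2ccccc2)C(NC2CCCC2)=O)c2ccc3c(OCCO3)c2)=O)CC1`, and how long are C7-N1 and C6-N2 at the saddle point?

The forecaster's first thought was that the carbonyl group on C6 would draw electron density out of the alkyne. It expected C7 to act as the electrophilic position, like the acceptor end of a conjugate addition. The forecaster was given the drawings, the changing bonds, the method and what was asked, but no number. The forecaster reasoned that this pull on the alkyne should reduce the barrier somewhat. It expected the main cost to lie in distorting both partners because the azide would have to bend and the alkyne would have to leave linearity. The forecaster judged the tertiary amide a weaker acceptor than an ester or a ketone because nitrogen would donate into the carbonyl. It thought the aryl group on nitrogen would temper that donation. The forecaster expected a further small cost from the substituents on nitrogen and from the cyclohexyl group because N2 would approach the substituted carbon C6 in this orientation. The forecaster judged the height of the barrier from these costs. The forecaster expected C7-N1 to be the shorter of the two forming bonds at the saddle point because N1 could approach C7 freely and polarisation would favour attack there. The forecaster argued that C6-N2 should be the longer one at the substituted C6.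

As drawn, C6 and C7 are the two carbons of the triple bond. N2 carries the cyclohexyl ring, and N1 is the terminal azide nitrogen. C7-N1 and C6-N2 form in this step. The product holds a five-membered triazole ring.

As drawn, the step is a cycloaddition of an azide to a terminal alkyne that gives the 1,5-triazole.

The neural network potential OrbMol v2 supplied energies and geometries. The potential approximates ωB97M-V with def2-TZVPD. A small network trained on related steps at the potential's target DFT level corrected both geometries and energies.

Gas-phase electronic energy is meant, counted from the complex of the two partners.

Now the height of the step. The calculation arrives at a barrier of 20.1 kcal/mol. The blind guess of 21.0 kcal/mol for the barrier lay 0.9 kcal/mol too high. The barrier starts from one conformer and arrangement of the partners, and a lower one is not ruled out.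

For the step as a whole there is a reaction energy that comes to -72.2 kcal/mol between the two end minima. The product has C7-N1 of length 1.35 Å at the path's end and C6-N2 at 1.35 Å at the path's end.

The charges and the Wiberg bond orders stem from GFN2-xTB. The saddle point shows C7-N1 with a bond order of 0.30 at the transition state and C6-N2 with a bond order of 0.24. The bonds of the alkyne and the azide appear as C7-C6 with a bond order of 2.55, N2-N4 with a bond order of 1.50 and N4-N1 with a bond order of 2.05.

The optimised structure of the saddle point has a C7-N1 distance of 2.11 Å at the saddle. The guess of 2.05 Å for C7-N1 was 0.06 Å too short. Next comes C6-N2 at 2.14 Å at the saddle point. The guess of 2.25 Å for C6-N2 came out 0.11 Å too long.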